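The step as drawn is `N#Cc1ccc([C@H:9]2[CH2:7][CH:5]=[N:2]2)cc1>>N#Cc1ccc(/[CH:9]=[N:2]/[CH:5]=[CH2:7])cc1`. The reactant on the left holds a four-membered ring with one nitrogen in it. Of the ring atoms, C9 carries a hydrogen and a benzene ring, and that benzene ring has a cyano group at the position opposite to C9. C7 is a methylene group with two hydrogens, C5 carries one hydrogen, and N2 carries no group at all. So the one substituent of any size on the reacting atoms stands on C9, at one end of the bond between C9 and C7.

As drawn, from left to right, this step is a four-electron ring opening of a 1-azetine.

Which bonds have to change? C7-C9 breaks, and no new bond forms between atoms that were apart. C7-C5 rises to a double bond. N2-C9 rises to a double bond. C5-N2 drops to a single bond. The product on the right is an open chain with the aryl group at its C9 end and a methylene end at C7.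

How long is the breaking bond at the saddle point? The optimised structures have C7-C9 measuring 1.57 Å at the reactant end of the path and C7-C9 measuring 2.10 Å at the transition state.

How far has each bond come there? By bond order is meant the Wiberg bond order in the IAO basis, by charge the IAO charge, at B3LYP-D3(BJ)/def2-SVP. The saddle point has C7-C9 with a bond order of 0.57 at the transition state, and C7-C9 has made 44% of its change in bond order. The three bonds that change in order appear as C7-C5 with a bond order of 1.31, N2-C9 with a bond order of 1.26 and C5-N2 with a bond order of 1.63.

Where between reactant and product does this structure lie? This is a central transition state.

Does charge collect at one end of the breaking bond? The methylene end shows a charge of -0.29 e on C7 at the reactant end of the path and a charge of -0.34 e on C7 at the transition state. The aryl-bearing end shows a charge of 0.01 e on C9 at the reactant end of the path and a charge of 0.03 e on C9 at the transition state.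

Does anything stand between the two ends of the path? The path has a single stage.

How high is the barrier? Energies are given in electronic energy at B3LYP-D3(BJ)/def2-TZVP//B3LYP-D3(BJ)/def2-SVP in the gas phase, unless something else is named, and a barrier is counted from the minimum at the reactant end of the path. The calculation gives a barrier of 25.0 kcal/mol in electronic energy above the minimum at the reactant end of the path at B3LYP-D3(BJ)/def2-TZVP//B3LYP-D3(BJ)/def2-SVP in the gas phase.

And where does the step end? The open chain stands at a reaction energy of -13.8 kcal/mol in electronic energy between the minima at the two ends of the path at B3LYP-D3(BJ)/def2-TZVP//B3LYP-D3(BJ)/def2-SVP in the gas phase. With the geometries unchanged, a better level, ωB97M-V/def2-TZVP, gives this step a barrier of 30.6 kcal/mol and a reaction energy of -6.8 kcal/mol.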